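`CO[c:1]1o[cH:2][cH:7][cH:8]1.C1COC(C[CH:5]=[O:4])O1`

Look with me at a ring of six atoms, the one that the reacting atoms form at the saddle point: C1, C8, C7, C2, C5 and O4, in an exo shape. Where do these atoms come from? Here is the step: `CO[c:1]1o[cH:2][cH:7][cH:8]1.C1COC(C[CH:5]=[O:4])O1>>CO[C@@:1]12O[C@@H:2]([CH:7]=[CH:8]1)[C@H:5](CC1OCCO1)[O:4]2`.

The step drawn here, read from left to right, is a hetero-Diels-Alder reaction of a diene with a heterodienophile.

Read the left side with me. In `CO[c:1]1[cH:8][cH:7][cH:2]o1`, C1 and C2 are the two carbons joined to the oxygen of the five-membered ring; C1 carries the methoxy group and C2 a hydrogen. In `[O:4]=[CH:5]CC1OCCO1`, C5 and O4 are the carbon and the oxygen of the aldehyde group. What has to change? Two bonds form, C2-C5 and C1-O4. C5-O4 drops to a single bond. C2-C7 and C8-C1 each drop to a single bond, and C7-C8 rises to a double bond. On the right, C1 carries three oxygens.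

The saddle point and the minima on both sides were optimised at B3LYP-D3(BJ)/def2-SVP, and every other level you meet here is a single point on those structures. Two questions are open. How high is the barrier at each level, and how far apart do the levels stand?

Unless something else is named, an energy here is an electronic energy at B3LYP-D3(BJ)/def2-SVP in the gas phase and a barrier is counted from the separated molecules. For the optimised structures, the calculation gives a barrier that comes to 11.4 kcal/mol in electronic energy above the separated molecules at B3LYP-D3(BJ)/def2-SVP in the gas phase.

Three of the single points share one functional and differ in basis set. The opening entry is a barrier that comes to 11.6 kcal/mol in electronic energy above the separated molecules at M06-2X/6-31G(d)//B3LYP-D3(BJ)/def2-SVP in the gas phase. Next comes a barrier that comes to 14.5 kcal/mol in electronic energy above the separated molecules at M06-2X/6-311+G(d,p)//B3LYP-D3(BJ)/def2-SVP in the gas phase. The third entry is a barrier that comes to 16.4 kcal/mol in electronic energy above the separated molecules at M06-2X/def2-TZVP//B3LYP-D3(BJ)/def2-SVP in the gas phase.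

Two single points remain, each with a functional of its own. Here you have a barrier that comes to 13.3 kcal/mol in electronic energy above the separated molecules at ωB97X-D/def2-SVP//B3LYP-D3(BJ)/def2-SVP in the gas phase. Beside it stands a barrier that comes to 14.5 kcal/mol in electronic energy above the separated molecules at ωB97M-V/def2-TZVP//B3LYP-D3(BJ)/def2-SVP in the gas phase.

What about the two ends of the step? Start again from the optimised structures, which yield a -4.2 kcal/mol reaction energy in electronic energy between the separate, relaxed molecules of the two sides at B3LYP-D3(BJ)/def2-SVP in the gas phase. In the same order of levels, you then read a -11.6 kcal/mol reaction energy in electronic energy between the separate, relaxed molecules of the two sides at M06-2X/6-31G(d)//B3LYP-D3(BJ)/def2-SVP in the gas phase. After it stands a -7.3 kcal/mol reaction energy in electronic energy between the separate, relaxed molecules of the two sides at M06-2X/6-311+G(d,p)//B3LYP-D3(BJ)/def2-SVP in the gas phase. The third entry is a -5.5 kcal/mol reaction energy in electronic energy between the separate, relaxed molecules of the two sides at M06-2X/def2-TZVP//B3LYP-D3(BJ)/def2-SVP in the gas phase. The remaining pair consists of a -8.3 kcal/mol reaction energy in electronic energy between the separate, relaxed molecules of the two sides at ωB97X-D/def2-SVP//B3LYP-D3(BJ)/def2-SVP in the gas phase and a -8.2 kcal/mol reaction energy in electronic energy between the separate, relaxed molecules of the two sides at ωB97M-V/def2-TZVP//B3LYP-D3(BJ)/def2-SVP in the gas phase.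

Now return to the barrier and take the shifts, level by level, in the same order. Set against B3LYP-D3(BJ)/def2-SVP, M06-2X/6-31G(d)//B3LYP-D3(BJ)/def2-SVP moves the barrier, counted from the separated molecules, by 0.2 kcal/mol: the two values count as about the same; both barriers are in electronic energy in the gas phase. On to the next basis set: set against B3LYP-D3(BJ)/def2-SVP, M06-2X/6-311+G(d,p)//B3LYP-D3(BJ)/def2-SVP raises the barrier, counted from the separated molecules, by 3.1 kcal/mol; both barriers are in electronic energy in the gas phase. The third single point of that group comes next: set against B3LYP-D3(BJ)/def2-SVP, M06-2X/def2-TZVP//B3LYP-D3(BJ)/def2-SVP raises the barrier, counted from the separated molecules, by 5.0 kcal/mol; both barriers are in electronic energy in the gas phase. Turn now to the remaining pair. Set against B3LYP-D3(BJ)/def2-SVP, ωB97X-D/def2-SVP//B3LYP-D3(BJ)/def2-SVP raises the barrier, counted from the separated molecules, by 1.9 kcal/mol; both barriers are in electronic energy in the gas phase. And the final entry? Set against B3LYP-D3(BJ)/def2-SVP, ωB97M-V/def2-TZVP//B3LYP-D3(BJ)/def2-SVP raises the barrier, counted from the separated molecules, by 3.1 kcal/mol; both barriers are in electronic energy in the gas phase.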